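Question: how high is the barrier of the step `CS[C:5](=[S:6])[O:3][CH2:4][CH2:9]N(C)C(C)=O>>CS[C:5]([SH:6])=[O:3].CC(=O)N(C)[CH:9]=[CH2:4]`, and how does that number depend on the kind of energy quoted?

C5 carries a methylthio group, is double-bonded to S6 and is singly bonded to O3. O3 leads to the methylene carbon C4. C4 is joined to C9, which bears H9 and a nitrogen that carries a methyl group and an acetyl group.

The step drawn here, read from left to right, is a Chugaev elimination.

The H9-S6 bond forms, H9-C9 breaks and C4-O3 breaks. C9-C4 gains double-bond character, O3-C5 rises to a double bond and C5-S6 drops to a single bond. The reacting atoms form a ring of six atoms at the transition state.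

From the structures one would expect a single pericyclic-like motion of electrons around this ring. The forecaster reasoned that the nitrogen lone pair should begin to delocalize into the growing double bond, and that this should stabilize the transition state relative to a plain alkyl case. It reasoned that aligning six atoms and breaking a carbon-oxygen bond in one stroke would still keep the barrier high. For the reaction energy, the forecaster reasoned that a carbon-oxygen and a carbon-hydrogen bond would be traded for a sulfur-hydrogen bond and a carbon-carbon pi bond. It expected a carbonyl to be gained in exchange for a weaker thiocarbonyl. It reasoned that conjugation of the nitrogen with the new double bond would pull the balance toward neutral. The forecaster concluded that the step should end mildly uphill.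

The level is ωB97M-V/def2-TZVP//B3LYP-D3(BJ)/def2-SVP in the gas phase and the energies are given in electronic energy, unless something else is named; a barrier is counted from the reactant at its lowest located minimum. The calculation assigns this step a 48.4 kcal/mol barrier in electronic energy above the reactant at its lowest located minimum at ωB97M-V/def2-TZVP//B3LYP-D3(BJ)/def2-SVP in the gas phase. Concerning the height of this saddle point, the blind forecast of 34.0 kcal/mol for the barrier in electronic energy above the reactant at its lowest located minimum at ωB97M-V/def2-TZVP//B3LYP-D3(BJ)/def2-SVP in the gas phase lies 14.4 kcal/mol under the calculated value.

The first correction is zero-point energy, which leaves the step with a 43.4 kcal/mol barrier in electronic energy with zero-point energy above the reactant at its lowest located minimum at ωB97M-V/def2-TZVP//B3LYP-D3(BJ)/def2-SVP in the gas phase. Enthalpy comes next, with a 43.7 kcal/mol barrier in enthalpy above the reactant at its lowest located minimum at ωB97M-V/def2-TZVP//B3LYP-D3(BJ)/def2-SVP in the gas phase. The harmonic treatment brings a 41.9 kcal/mol barrier in free energy (harmonic, 1 atm) above the reactant at its lowest located minimum at ωB97M-V/def2-TZVP//B3LYP-D3(BJ)/def2-SVP in the gas phase. Treating the low modes after Grimme gives a 42.8 kcal/mol barrier in free energy (low modes after Grimme, 1 atm) above the reactant at its lowest located minimum at ωB97M-V/def2-TZVP//B3LYP-D3(BJ)/def2-SVP in the gas phase.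

The standard state names the reference concentration of each species to which a free energy refers, and for a dissolved species this is a fixed molarity in place of a fixed gas pressure. The harmonic treatment in that state brings a 41.9 kcal/mol barrier in free energy (harmonic, 1 M) above the reactant at its lowest located minimum at ωB97M-V/def2-TZVP//B3LYP-D3(BJ)/def2-SVP in the gas phase. Its low-mode counterpart is a 42.8 kcal/mol barrier in free energy (low modes after Grimme, 1 M) above the reactant at its lowest located minimum at ωB97M-V/def2-TZVP//B3LYP-D3(BJ)/def2-SVP in the gas phase.

Now to where the step leads. The path has a 1.1 kcal/mol reaction energy in electronic energy between the minima at the two ends of the path at ωB97M-V/def2-TZVP//B3LYP-D3(BJ)/def2-SVP in the gas phase. It also shows a -0.5 kcal/mol reaction energy in electronic energy between the minima at the two ends of the path at B3LYP-D3(BJ)/def2-SVP in the gas phase. The products give an 8.3 kcal/mol reaction energy in electronic energy between the separate, relaxed molecules of the two sides at ωB97M-V/def2-TZVP//B3LYP-D3(BJ)/def2-SVP in the gas phase. The blind forecast of 6.0 kcal/mol for the reaction energy in electronic energy between the separate, relaxed molecules of the two sides at ωB97M-V/def2-TZVP//B3LYP-D3(BJ)/def2-SVP in the gas phase lies 2.3 kcal/mol under the calculated value.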